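Two bonds have to be made and none has to be broken outright, and their labels come from the reaction as drawn: `[CH:4]#[N+:3][CH2-:8].COC(=O)[C:2](SC)=[CH2:5]>>COC(=O)[C@@:2]1(SC)[CH2:8][N:3]=[CH:4][CH2:5]1`. The step drawn here, read from left to right, is a 1,3-dipolar cycloaddition of a nitrile ylide to an alkene. The new bonds are C4-C5 and C8-C2, and each of them joins an end of the ylide to an end of the alkene. The ylide is a chain of three heavy atoms. At one end, C4 carries one hydrogen and a triple bond to the nitrogen N3, which bears a formal positive charge. At the other end, C8 is a methylene carbon with a formal negative charge. The alkene partner is a methyl ester of acrylic acid with a methylthio group on its inner alkene carbon. Its outer carbon, C5, is a methylene end, and C2 carries both the ester group and the methylthio group. On the product side, C5-C2 drops to a single bond, the carbon-nitrogen triple bond of the ylide has become a carbon-nitrogen double bond, and the two formal charges are gone. The product is a single neutral molecule built on a five-membered ring with one nitrogen in it. Read round from C2, the ring runs through C8, N3, C4 and C5. C2 has no hydrogen and is drawn as a stereocentre of one defined configuration. Throughout this class two molecules become one; for both reaction energies the reactant side's energy is taken off the product side's: a difference between the separate, relaxed molecules of the two sides; energies, geometries and harmonic frequencies alike come from B3LYP-D3(BJ)/def2-SVP, gas phase; 298.15 K, every species an ideal gas at 1 atm. This step's reaction energy is -70.1 kcal/mol in electronic energy and -51.0 kcal/mol in free energy: a correction of +19.1 kcal/mol. +14.4 kcal/mol is the entropy term by itself: two freely moving molecules have become one, which trades translation and rotation for vibration; the rest of the correction, +4.7 kcal/mol, is zero-point energy and thermal enthalpy. Leaving the class aside and counting all 22,021 computed steps in which two molecules become one, none larger than 28 non-hydrogen atoms, the median correction is +18.1 kcal/mol, four in five from +16.1 kcal/mol to +19.7 kcal/mol; for a step whose class is not counted, that gives: electronic reaction energy plus 18.1 kcal/mol, margin 2.0 kcal/mol. The margin is too narrow for some kinds of joining, though, whose correction is only about 15 kcal/mol. Narrowed to this class (262 counted steps) the median correction is +19.4 kcal/mol and four in five fall between +18.3 kcal/mol and +20.3 kcal/mol; this step lies inside that range. On a further step of the class the estimate of the reaction energy in free energy is its electronic reaction energy plus 19.4 kcal/mol, give or take 1.1 kcal/mol, that range's farthest reach from its median; the two margins come from how far the corrections scatter; the error of the level itself is in neither. On this step, by the count of molecules alone, -70.1 kcal/mol plus 18.1 kcal/mol gives -52.0 kcal/mol, 1.0 kcal/mol from the computed -51.0 kcal/mol: inside the count's margin of 2.0 kcal/mol. Worked with the class's median, -70.1 kcal/mol plus 19.4 kcal/mol comes to -50.7 kcal/mol, 0.3 kcal/mol from the computed -51.0 kcal/mol, inside the class's margin of 1.1 kcal/mol; the nearer estimate is the class's.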